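What could the forecaster see? The structures, the bonds that change, the level, the medium and the question. It saw no number of the calculation. I begin with the same drawing: `c1(OC)cc(cc(c1OC)OC)COc1n[c:7]([Cl:6])nc(N)n1.C[S-:3]>>COc1cc(cc(OC)c1OC)COc1n[c:7]([S:3]C)nc(N)n1.[Cl-:6]`. What happens here is an attack by an anion on an aromatic carbon that carries a halogen.

I read the left side. C7 stands in a six-membered ring with three nitrogens. C7 bears Cl6 and sits between two of those nitrogens. A second ring carbon bears an amino group. The third ring carbon bears an oxygen, and that oxygen is joined through a methylene to a benzene ring with three methoxy groups. S3 is the anionic atom of the methanethiolate. C7-S3 forms. C7-Cl6 breaks.

Now the forecaster's reasoning. The forecaster reasoned that the two flanking nitrogens would make the ring a good electrophile. It thought the amino and benzyloxy substituents would blunt that activation to a moderate degree. The forecaster judged the thiolate a weaker nucleophile than an alkoxide, so it expected a barrier that would not vanish. It reasoned that contacts with the amino hydrogens and the ring would hold the two partners together. It expected those contacts to be partly given up at the saddle point. The forecaster assumed that free energy corrections would be small. The forecaster pictured a fairly central transition state. It expected C7-Cl6 to be stretched beyond its normal length. It expected C7-S3 to be long because of the large radius of sulfur.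

Time for the calculation. Energies and coordinates are those of a neural network potential, OrbMol v2. Counting starts at the two partners' complex, in gas-phase free energy (low modes treated after Grimme, 298 K, 1 atm), if nothing else is said.

I note the energy of the whole step: a reaction energy of -40.8 kcal/mol between the minima at either end, the products staying together as one complex. How high is the saddle point? The calculation delivers a barrier that comes to 3.6 kcal/mol. The blind forecast of 11.0 kcal/mol for the barrier came out 7.4 kcal/mol too high. The barrier is that of a single starting conformer.

Now the geometry, bond by bond. GFN2-xTB yielded charges and Wiberg bond orders.

I take the new bond. I read a C7-S3 distance of 1.75 Å at the path's product end. Then comes a bond order of 0.28 for C7-S3 at the saddle. With that goes a C7-S3 distance of 2.72 Å in the transition state. The forecast of 2.25 Å for C7-S3 turned out 0.47 Å too short.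

Now the bond that breaks. I write down a C7-Cl6 distance of 1.75 Å at the path's reactant end. Next I read a bond order of 0.93 for C7-Cl6 in the transition structure. Beside it stands a C7-Cl6 distance of 1.75 Å in the transition state. The guess of 2.00 Å for C7-Cl6 came out 0.25 Å too long. By these distances and bond orders, the transition state lies earlier than the fairly central one the forecaster pictured. The potential imitates ωB97M-V in def2-TZVPD. A correction fitted to DFT on steps of this kind lowered the energy of the saddle point by three tenths of a kcal/mol.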